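Look first at what sits on the reacting atoms. The pentafluorophenyl member runs as `O=C1CC[N+:7](=[CH2:1])[N-:3]1.Fc1c(F)c(F)c([C:6]#[CH:9])c(F)c1F>>O=C1CC[N:7]2[CH2:1][CH:9]=[C:6](c3c(F)c(F)c(F)c(F)c3F)[N:3]12`, and the cyanomethyl member runs as `O=C1CC[N+:7](=[CH2:1])[N-:3]1.N#CC[C:6]#[CH:9]>>N#CC[C:6]1=[CH:9][CH2:1][N:7]2CCC(=O)[N:3]21`. Both reactions use the same ring compound, `[CH2:1]=[N+:7]1CCC(=O)[N-:3]1`, and that ring has five atoms. Its methylene end, C1, sits on the positively charged N7. The negatively charged N3 is the neighbour of N7 and also sits next to the carbonyl carbon. The other reactant is a terminal alkyne in both members, and C9 is the end that carries the hydrogen. The new bonds are C1-C9 and N3-C6, C1-N7 drops to a single bond, and C6-C9 drops from a triple to a double bond.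

The one change is the group on C6, an atom that gains a bond in this step. In one member the pentafluorophenyl ring sits straight on C6. In the other a methylene stands between C6 and the cyano group.

The forecaster reasoned that the fluorinated ring would draw electrons from the triple bond and lower the alkyne's accepting orbital. It reasoned that the cyano group would act by induction alone, behind its methylene. The forecaster expected the pentafluorophenyl member to have the lower barrier, and it guessed a figure for the gap.

Unless something else is named, barriers are counted from the separated molecules and given in electronic energy, in the gas phase, at ωB97M-V/def2-TZVP//B3LYP-D3(BJ)/def2-SVP. Take the two barriers in turn. The blind forecast that the pentafluorophenyl member would have the lower barrier holds: the barrier in electronic energy above the separated molecules at ωB97M-V/def2-TZVP//B3LYP-D3(BJ)/def2-SVP in the gas phase for the cyanomethyl member, 6.0 kcal/mol, is higher than that for the pentafluorophenyl member, 4.8 kcal/mol. As for the size of the gap, the blind forecast of 4.0 kcal/mol for the gap by which the pentafluorophenyl member would lie below the other, both barriers taken in electronic energy above the separated molecules at ωB97M-V/def2-TZVP//B3LYP-D3(BJ)/def2-SVP in the gas phase, came out 2.8 kcal/mol too large. The barrier in electronic energy above the separated molecules at ωB97M-V/def2-TZVP//B3LYP-D3(BJ)/def2-SVP in the gas phase of the cyanomethyl member lies 1.2 kcal/mol above that of the pentafluorophenyl member.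

Now for the transition states. By bond order is meant the Wiberg bond order in the IAO basis, by charge the IAO charge, at B3LYP-D3(BJ)/def2-SVP. The transition state is early in both members. The varied group sits on C6. The bond to ask about is N3-C6, set against C1-C9. At the transition state of the pentafluorophenyl member, N3-C6 is less advanced than C1-C9. How evenly do the two forming bonds change in each member? In the calculation, the synchronicity at the transition state of the pentafluorophenyl member, 0.55, is smaller than that at the transition state of the cyanomethyl member, 0.76. The two members are about the same in the mean share of their change in bond order that the two forming bonds have made, the charge on C1, the charge on N3 and the charge on C6, all at the transition state. The terminal alkyne carbon is the atom to check next, and the calculation has a charge of -0.22 e on C9 at the transition state of the pentafluorophenyl member, beside a charge of -0.24 e on C9 at the transition state of the cyanomethyl member.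

Then there is the question of where the step ends, with the new ring closed. Here the reaction energy in electronic energy between the separate, relaxed molecules of the two sides at ωB97M-V/def2-TZVP//B3LYP-D3(BJ)/def2-SVP in the gas phase for the cyanomethyl member, -63.2 kcal/mol, is lower than that for the pentafluorophenyl member, -59.0 kcal/mol. One last look at the barriers: the barrier in electronic energy above the separated molecules at B3LYP-D3(BJ)/def2-SVP in the gas phase for the cyanomethyl member, 1.2 kcal/mol, is higher than that for the pentafluorophenyl member, -1.8 kcal/mol.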